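Question: how high is the barrier, and what does the transition state look like, when `N#CC[N:5]=[N+:9]=[N-:2]` and `[CH:4]#[C:7]OCC` close to the triazole `CCOc1cnnn1CC#N`?

On seeing the structures, the forecaster thought of a dipolar ring closure in one step. The drawn structures show what has to happen: N5-C7 forms and N2-C4 forms, and the product holds a ring of five atoms. Partner A is `N#CC[N:5]=[N+:9]=[N-:2]`, which bears N2, N5 and N9, and partner B is `[CH:4]#[C:7]OCC`, which bears C4 and C7.

The forecaster reasoned that the ethoxy group on C7 would push electron density through its oxygen lone pair onto the terminal carbon C4. It reasoned that the cyanomethyl group on N5 would pull density out of the azide and would leave the terminal nitrogen N2 as its most electrophilic site. The forecaster argued that this path pairs the nucleophilic carbon with the electrophilic nitrogen. It expected the filled orbital of the alkyne to donate into the empty orbital of the azide, and it expected this pairing to bring the barrier below that of an unactivated azide and alkyne. For the geometry, the forecaster thought that N2-C4 would be the more advanced contact and therefore the shorter one. The bond N5-C7 was expected to be the longer one, since the forecaster pictured the oxygen lone pair as opposing attack at C7. The forecaster also assumed a strongly exothermic ring closure, so it expected an early transition state with both new bonds still long.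

Now the calculation, beginning with the geometry. At the saddle point the reacting atoms form a ring of five atoms, and the vibrational analysis returns a single imaginary frequency of 426i cm-1. The optimised structure has N5-C7 at 2.14 Å at the transition state. On this distance, the forecast of 2.42 Å for N5-C7 came out 0.28 Å too long. The other contact is found as N2-C4 at 2.29 Å. The forecast of 2.10 Å for N2-C4 came out 0.19 Å too short. Side by side, N5-C7 at the transition state, 2.14 Å, is shorter than N2-C4, 2.29 Å.

How far have the two bonds come at this point? A word on definitions is needed: bond orders are Wiberg bond orders in the IAO basis and charges are IAO charges, at B3LYP-D3(BJ)/def2-SVP. By this measure N5-C7 has covered 21% of the way to its product bond order at the transition state, and N2-C4 has covered 20% of the way to its product bond order. The bond of the alkyne is found as C7-C4 with a bond order of 2.46. Regarding the position of the saddle point along the path: the blind forecast that the transition state would be early holds: the saddle point is early.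

The orbital energies of the separate partners can be set beside each other: the gap from the HOMO of partner A to the LUMO of partner B at B3LYP-D3(BJ)/def2-SVP, 9.2 eV, is larger than the gap from the HOMO of partner B to the LUMO of partner A at B3LYP-D3(BJ)/def2-SVP, 5.0 eV. The fragment charges at the saddle point come to a net charge of 0.01 e on partner A at the transition state and a net charge of -0.01 e on partner B at the transition state.

What remains is the energy, and its convention comes with it: energies are given in electronic energy at ωB97M-V/def2-TZVP//B3LYP-D3(BJ)/def2-SVP in the gas phase, unless something else is named, and a barrier is counted from the separated molecules. For the whole reaction the calculation yields a reaction energy in electronic energy between the separate, relaxed molecules of the two sides at ωB97M-V/def2-TZVP//B3LYP-D3(BJ)/def2-SVP in the gas phase that comes to -81.0 kcal/mol. The climb to the saddle point comes out as a barrier of 16.8 kcal/mol in electronic energy above the separated molecules at ωB97M-V/def2-TZVP//B3LYP-D3(BJ)/def2-SVP in the gas phase. As to that height, the blind forecast of 15.0 kcal/mol for the barrier in electronic energy above the separated molecules at ωB97M-V/def2-TZVP//B3LYP-D3(BJ)/def2-SVP in the gas phase came out 1.8 kcal/mol too low, which counts as a hit.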